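What did the forecaster think on first seeing this reaction: `[C@H]1(C[C@H](CC[C@]2(C)[C@@H]3[C@@](C(=CCC3)[C:8]([O-:6])=O)(C)CC[C@H]2C)CO1)OC.[CH2:5](C=C)[Br:2]>>C1(=CCC[C@@H]2[C@](C)([C@H](C)CC[C@]21C)CC[C@@H]1CO[C@H](OC)C1)[C:8]([O:6][CH2:5]C=C)=O.[Br-:2]`? The forecaster reasoned that this would be one bimolecular displacement at the allylic methylene carbon C5, with O6 attacking and Br2 leaving.

What should decide the height of the barrier? The forecaster argued that several things would keep it down. Bromide should be a good leaving group. The neighbouring vinyl group should help the transition state through overlap of its pi system with the two bonds at C5. The forecaster judged C5 to be primary and open to attack.

What would push the other way? The forecaster thought a delocalized carboxylate would be less reactive than a localized alkoxide. The ring framework might also restrict the approach slightly. The forecaster assumed that little entropy would be lost at the saddle point, so the free energy barrier should stay close to the electronic one.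

And the geometry? The forecaster expected the step to release energy, because it thought a carboxylate a considerably stronger base than bromide. The forecaster inferred a transition state somewhat early but fairly central. The forecaster pictured C5-Br2 as stretched beyond its length in the reactant, and it pictured O6-C5 as standing well off its final length.

Now you can set the calculation beside all this. What happens here is an SN2 attack on an alkyl halide by a carboxylate. The source of both geometries and energies is the neural network potential OrbMol v2. Counting starts at the two partners' complex, in gas-phase free energy (298 K, 1 atm, low modes after Grimme), unless said otherwise.

How high is the barrier, then? The calculation shows a barrier of 12.9 kcal/mol. The blind guess of 12.0 kcal/mol for the barrier lies 0.9 kcal/mol under the calculated value. The path started from a single initial conformer.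

Turn next to the bonds themselves. Charges and Wiberg bond orders were computed with GFN2-xTB. The saddle point carries a C5-Br2 bond order of 0.49 at the transition state and an O6-C5 bond order of 0.28, beside a C8-O6 bond order of 1.40. The three atoms around the reacting carbon make an angle O6-C5-Br2 of 167° at the transition state.

What do you read for C5-Br2? The reactant has C5-Br2 at 1.99 Å at the start of the path, and the saddle point has C5-Br2 at 2.44 Å in the transition state. The guess of 2.35 Å for C5-Br2 is 0.09 Å shorter than the calculated value.

And O6-C5? The product shows O6-C5 measuring 1.45 Å in the path's last minimum, and the computed saddle point shows O6-C5 measuring 2.09 Å in the transition state. The forecast of 2.05 Å for O6-C5 is 0.04 Å shorter than the calculated value. The potential mimics ωB97M-V with def2-TZVPD.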